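`Fc1ccccc1[C:9]([C:6]1=[C:1]([CH3:5])CCC1)=[O:8]`

Student: How does H5 get from the methyl carbon C5 over to the carbonyl oxygen O8 in this ketone, and what does the path look like?

Tutor: Take the bonds to be made and broken: H5-O8 forms and H5-C5 breaks. The step as drawn runs like this: `Fc1ccccc1[C:9]([C:6]1=[C:1]([CH3:5])CCC1)=[O:8]>>Fc1ccccc1/[C:9](=[C:6]1\CCC[C:1]1=[CH2:5])[OH:8]`. As drawn, from left to right, this step is a [1,5] sigmatropic shift of hydrogen from a methyl group, cis to the carbonyl group, to the oxygen of an enone or enal, giving a dienol.

Let us read the left side slowly. C5 is the methyl carbon on C1, and C1 is double-bonded to C6. C6 bears the carbonyl carbon C9, and C9 bears O8 and the fluorophenyl ring. The carbon ring of the ketone has five atoms. H5 starts on C5 and ends on O8, and the connection between these two atoms runs through C1, C6 and C9.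

Now the right side. C9 bears O8 with the former H5 on it, C6 is double-bonded to C9, and C1 is double-bonded to C5, a methylene end. The drawing changes bonds of that chain as well: C5-C1 rises to a double bond, C6-C9 rises to a double bond, C1-C6 drops to a single bond and C9-O8 drops to a single bond.

Two conventions come in now, and they serve for the rest of the answer. Unless something else is named, an energy here is an electronic energy at B3LYP-D3(BJ)/def2-SVP in the gas phase and a barrier is counted from the minimum at the reactant end of the path. Bond orders are Wiberg bond orders in the IAO basis.

The path has a single stage. Where does the transition state lie? The transition state lies at 44% of the stretch of the path in which the bonds change.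

Now go to the atoms around H5. How do H5-O8 and H5-C5 stand at that point? Once 44% of the stretch of the path in which the bonds change lies behind, the electronic energy at B3LYP-D3(BJ)/def2-SVP in the gas phase has come to 27.9 kcal/mol above the minimum at the reactant end of the path; H5-O8 measures 1.24 Å (bond order 0.43), H5-C5 measures 1.40 Å (0.43).

How high is the climb to the transition state? The calculation gives a barrier of 27.9 kcal/mol at B3LYP-D3(BJ)/def2-SVP in the gas phase, in electronic energy, above the minimum at the reactant end of the path. Beside it, a second calculation gives a barrier of 31.6 kcal/mol at ωB97M-V/def2-TZVP//B3LYP-D3(BJ)/def2-SVP in the gas phase, in electronic energy, above the minimum at the reactant end of the path.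

How far have the bond changes come at the transition state? Judged by how far the bond changes have come at the transition state, 54% on average (under 40% early, over 60% late), the transition state is central; the per cent of the stretch says where it lies on the way, which is another measure.

Now stay with H5-O8 and H5-C5 on the descent. Once 73% of the stretch of the path in which the bonds change lies behind, the electronic energy at B3LYP-D3(BJ)/def2-SVP in the gas phase has come to 19.3 kcal/mol above the minimum at the reactant end of the path; H5-O8 measures 0.99 Å (bond order 0.72), H5-C5 measures 1.73 Å (0.12).

From the point at 73% of that stretch the energy has 7.0 kcal/mol yet to fall to the minimum at the product end of the path. The calculation finds a reaction energy of 12.3 kcal/mol at B3LYP-D3(BJ)/def2-SVP in the gas phase, in electronic energy, between the minima at the two ends of the path.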